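`CCO[C:6](=[CH2:8])[CH2:9][O:1][C:4](OC)=[CH2:3]`

Two bonds carry the step. C3-C8 forms, joining the methylene end of the ketene acetal unit to the methylene end of the ethoxy-substituted alkene, and O1-C9 breaks, releasing the allylic carbon from its oxygen. The drawn structures show what goes along with this. C4-O1 rises to a double bond, and the product holds a methyl ester. C9-C6 rises to a double bond. C3-C4 drops to a single bond, and C6-C8 drops to a single bond. The reactant is `CCO[C:6](=[CH2:8])[CH2:9][O:1][C:4](OC)=[CH2:3]` and the product is `CCO[C:6]([CH2:8][CH2:3][C:4](OC)=[O:1])=[CH2:9]`; the ethoxy group stays on C6 and the methoxy group stays on C4 throughout. At the saddle point the reacting atoms form a ring of six atoms in a boat shape. The saddle point and the minima on both sides were optimised at B3LYP-D3(BJ)/def2-SVP in the gas phase, and every other level treated below enters as a single point on those structures.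

What is open is a matter of method. How high is the barrier, and by how much does the number differ when one set of structures is evaluated at four further levels? On the convention of the energies, what follows is electronic energy at B3LYP-D3(BJ)/def2-SVP in the gas phase wherever nothing else is named, with each barrier counted from the reactant at its lowest located minimum.

The shifts come before the barriers themselves. With the basis set alone exchanged, set against B3LYP-D3(BJ)/def2-SVP, B3LYP-D3(BJ)/def2-TZVP//B3LYP-D3(BJ)/def2-SVP moves the barrier, counted from the reactant at its lowest located minimum, by 0.7 kcal/mol, which counts as about the same, both in electronic energy in the gas phase. Next in order, set against B3LYP-D3(BJ)/def2-SVP, PBE0-D3(BJ)/def2-TZVP//B3LYP-D3(BJ)/def2-SVP raises the barrier, counted from the reactant at its lowest located minimum, by 3.4 kcal/mol, both in electronic energy in the gas phase. For the third of the further levels, set against B3LYP-D3(BJ)/def2-SVP, ωB97M-V/def2-TZVP//B3LYP-D3(BJ)/def2-SVP raises the barrier, counted from the reactant at its lowest located minimum, by 7.1 kcal/mol, both in electronic energy in the gas phase. For the fourth, set against B3LYP-D3(BJ)/def2-SVP, ωB97X-D/6-311+G(d,p)//B3LYP-D3(BJ)/def2-SVP raises the barrier, counted from the reactant at its lowest located minimum, by 5.5 kcal/mol, both in electronic energy in the gas phase.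

These statements concern this one saddle point and these levels only. In the same order of levels, the barrier in electronic energy above the reactant at its lowest located minimum in the gas phase, always with the saddle point and the minima on both sides as optimised at B3LYP-D3(BJ)/def2-SVP, comes to 23.7 kcal/mol at B3LYP-D3(BJ)/def2-SVP, 23.0 kcal/mol at B3LYP-D3(BJ)/def2-TZVP, 27.1 kcal/mol at PBE0-D3(BJ)/def2-TZVP, 30.8 kcal/mol at ωB97M-V/def2-TZVP and 29.2 kcal/mol at ωB97X-D/6-311+G(d,p).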